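Which bonds have to be made and which broken to get from left to right in `O=C(c1cccc([C:6]#[N+:5][S-:8])c1)C(F)(F)F.Cl[C:9]#[CH:1]>>O=C(c1cccc(-[c:6]2[n:5][s:8][c:9](Cl)[cH:1]2)c1)C(F)(F)F`?

As drawn, from left to right, this step is a 1,3-dipolar cycloaddition of a nitrile sulfide to an alkyne.

Two bonds have to be made: C6-C1 and S8-C9. On the left, C6 and S8 belong to one molecule, and C1 and C9 belong to the other. No bond has to be broken outright, and every atom on the left is still there on the right. Two bonds change their order instead. C6-N5 and C1-C9 are each drawn as a triple bond on the left, and on the right each stands as a bond of a ring.

Take the nitrile sulfide molecule. It is a benzene ring with two groups in a meta relation. One is a trifluoroacetyl group, a carbonyl carbon joined to the benzene ring and to a trifluoromethyl group, and it is the same on both sides of the arrow. The other group is the chain of C6, N5 and S8. C6 is bonded to the benzene ring, N5 carries a formal plus charge, and S8 carries a formal minus charge and bears nothing else. The two ends of this chain, C6 and S8, are the atoms that take up the new bonds.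

The partner is chloroacetylene, with just two carbons: C9 bears the chlorine and C1 bears the hydrogen. As drawn, C6 bonds to the hydrogen-bearing C1, and S8 bonds to the chlorine-bearing C9.

What is new on the right is a five-membered ring of C6, N5, S8, C9 and C1, with the benzene ring on C6, the hydrogen on C1 and the chlorine on C9. The formal charges on N5 and S8 are gone from the drawing.

B3LYP-D3(BJ)/def2-SVP, gas phase, for energies, geometries and harmonic frequencies alike; in this class two molecules meet at the saddle point, and both barriers count from the separated molecules. Vibrations keep half a quantum each even at absolute zero: the zero-point energy; its change on the way to the saddle point goes into the barrier. A correction of +0.3 kcal/mol leads from 7.8 kcal/mol in electronic energy to 8.1 kcal/mol with zero-point energy. In the 337 reactions counted for this class the median correction is +0.5 kcal/mol, four in five from +0.3 kcal/mol to +0.8 kcal/mol. A margin of 0.3 kcal/mol around the electronic barrier plus 0.5 kcal/mol took in at least four in five of these reactions: keep it for a further reaction. This reaction's own sum, 8.3 kcal/mol, misses the computed 8.1 kcal/mol by 0.2 kcal/mol: inside the margin.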